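Notes on what sits where, straight from the drawing: in `C=[N:3][CH2:9][N:6](C)[CH3:1]>>C[N:6]=[CH2:9].C=[N:3][CH3:1]` the nitrogen N6 carries two methyl groups, one of them the labelled C1, and the nitrogen N3 carries a methylene group through a double bond, with the methylene carbon C9 joining the two nitrogens. In this step, as in every member of its class, a carbon-nitrogen bond forms, two carbon-nitrogen bonds break and a carbon-nitrogen single bond becomes a double bond; the members are steps that start from one molecule, all from a public data set and recomputed here. Membership goes by the changing bonds and by which of them share an atom, not by what else the molecule bears; the largest member has 10 non-hydrogen atoms.

The reactant is one open chain with no ring, and it bears no formal charge. N6 is a tertiary amine nitrogen and N3 an imine nitrogen. C9 has the two nitrogens as its only heavy neighbours, plus two hydrogens. The methyl group C1 changes nitrogen: C1-N6 breaks and C1-N3 forms. C9-N3 breaks, which cuts the chain in two, and C9-N6 rises to a double bond. At the saddle point the reacting atoms C1, N3, C9 and N6 form a ring of four atoms. New on the product side are two separate molecules, the same imine as drawn. N6 now bears C9 through a double bond, plus the unlabelled methyl group, and N3 now bears C1 next to its methylene double bond.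

One level throughout, B3LYP-D3(BJ)/def2-SVP, geometries and harmonic frequencies included; 298.15 K, an ideal gas at 1 atm; in this class one molecule passes through the saddle point; each barrier is taken from the minimum at the reactant end of the path. Three terms lead from the electronic barrier to the free energy of activation: zero-point energy, thermal enthalpy, and minus the temperature times the entropy, each as a change. This step has an electronic barrier of 82.5 kcal/mol; in free energy it stands at 80.7 kcal/mol: a correction of -1.8 kcal/mol. Among 156 steps of this class the correction runs from -3.6 kcal/mol to -0.6 kcal/mol in four cases of five, with -1.9 kcal/mol as its median; the step told here lies inside that range. The rule to carry over: electronic barrier less 1.9 kcal/mol gives the barrier in free energy, within 1.7 kcal/mol for at least four in five counted steps. 82.5 kcal/mol less 1.9 kcal/mol leaves 80.6 kcal/mol; computed: 80.7 kcal/mol; the gap, 0.1 kcal/mol, lies inside the margin.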